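Around the reacting atoms of `C/[N:6]=[C:7](\c1ccncc1)[O:8][C:9](C)=O>>C[N:6]([C:7](c1ccncc1)=[O:8])[C:9](C)=O`, the groups as drawn are a methyl group on N6, a pyridine ring on C7 and a methyl group on the carbonyl carbon C9. The step drawn here, read from left to right, is a Mumm rearrangement. The pyridine ring is joined to C7 through the ring carbon opposite its nitrogen. In the reactant, N6 is double-bonded to C7, C7 carries O8 as its second heteroatom, and O8 links C7 to C9, the carbon of an acetyl group. C9 also bears a doubly bonded oxygen, the one carbonyl group of the reactant. Between the two structures, N6-C9 forms and O8-C9 breaks. C7-O8 rises to a double bond, and C7-N6 drops to a single bond. The product is an imide: N6 now bears its methyl group and two carbonyl carbons, C7 and C9, and O8 is the carbonyl oxygen on C7. Both barriers start from the reactant at its lowest located minimum; B3LYP-D3(BJ)/def2-SVP, gas phase, is the level of geometries, harmonic frequencies and energies alike; in this class one molecule passes through the saddle point. No vibration is ever at rest; what all of them keep at absolute zero is the zero-point energy, and its change enters the barrier. This step's barrier: 17.4 kcal/mol in electronic energy, 16.8 kcal/mol with zero-point energy; the correction is -0.6 kcal/mol. In the 155 steps counted for this class the median correction is -0.8 kcal/mol, four in five from -1.1 kcal/mol to -0.6 kcal/mol; this step's correction lies at the upper end of that range. The electronic barrier of a further step, lowered by 0.8 kcal/mol, estimates the barrier with zero-point energy; the margin, 0.3 kcal/mol, was enough for at least four in five counted steps. For this step the median correction gives 16.6 kcal/mol, the computed barrier 16.8 kcal/mol: a gap of 0.2 kcal/mol, inside the margin.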